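`CO[c:9]1o[cH:2][cH:8][cH:5]1.CO/[CH:1]=[CH:7]/C#N`

Student: How high is the barrier when these two molecules add to each other, and what does the transition state look like?

Tutor: Let me answer by way of a forecaster who saw only the drawn structures. The forecaster thought at once of a ring-closing addition in which the five-membered ring supplies four carbons and the double bond of the other molecule supplies two. The forecaster reasoned that the methoxy group on C9 should push nucleophilic character onto the unsubstituted end, C2. It reasoned that the cyano group on C7 should pull density away and leave C1 as the electrophilic end of the double bond. The forecaster concluded that C2 and C1 should pair up strongly, and that the bond between them should be the shorter one at the transition state. The bond from C9 to C7 was expected to be the longer one at that point. On the barrier, the forecaster argued that the ring would have to give up its special stability, which should keep the addition from being quick. It thought that the methoxy group on the ring and the cyano group should both help, while the methoxy group on the double bond should partly undo that help. The forecaster judged that a transition state with one bond incomplete, the other scarcely started and the ring already distorted should count as central.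

Now to names and to what is drawn. To fix the names, partner A is `CO[c:9]1[cH:5][cH:8][cH:2]o1`, which bears C2, C5, C8 and C9, and partner B is `CO/[CH:1]=[CH:7]/C#N`, which bears C1 and C7. The whole change is `CO[c:9]1o[cH:2][cH:8][cH:5]1.CO/[CH:1]=[CH:7]/C#N>>CO[C@@:9]12O[C@@H:2]([CH:8]=[CH:5]1)[C@H:1](OC)[C@H:7]2C#N`. C9-C7 forms and C2-C1 forms, and the reacting atoms make a ring of six at the endo transition state.

Take the geometry of the saddle point one bond at a time. The optimised structure has C2-C1 at 1.87 Å at the transition state. For this bond, the forecast of 2.12 Å for C2-C1 was 0.25 Å too long. The other new bond appears as C9-C7 at 2.33 Å. The forecast of 2.62 Å for C9-C7 was 0.29 Å too long.

Lengths alone leave open how much bonding is present, and a convention is needed here: by bond order is meant the Wiberg bond order in the IAO basis, by charge the IAO charge, at B3LYP-D3(BJ)/def2-SVP. In these terms the calculation finds that C2-C1 has made 63% of its change in bond order at the transition state, and that C9-C7 has made 32% of its change in bond order. As a single figure, on average the two forming bonds stand at 47% of their change in bond order. On where the saddle point lies along the way, the blind forecast that the transition state would be central holds: this is a central transition state.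

That leaves your question about the height. A word on the energies: what follows is electronic energy at ωB97M-V/def2-TZVP on geometries from B3LYP-D3(BJ)/def2-SVP in the gas phase wherever nothing else is named, with each barrier counted from the separated molecules. The geometry level by itself gives a 20.3 kcal/mol barrier in electronic energy above the separated molecules at B3LYP-D3(BJ)/def2-SVP in the gas phase. The refined energy yields a 23.6 kcal/mol barrier in electronic energy above the separated molecules at ωB97M-V/def2-TZVP//B3LYP-D3(BJ)/def2-SVP in the gas phase. Against that value, the blind forecast of 16.5 kcal/mol for the barrier in electronic energy above the separated molecules at ωB97M-V/def2-TZVP//B3LYP-D3(BJ)/def2-SVP in the gas phase was 7.1 kcal/mol too low.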